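`CC(C)[S@:5](=[O:4])[S:2][CH2:7]c1ccccc1F`

S5 carries three things: an isopropyl group, the doubly bonded oxygen O4 and the sulfur S2. S2 leads on to C7, a carbon that holds H7, a second hydrogen and a benzene ring with a fluorine on the ring carbon next to the point of attachment. So the sulfur-sulfur link S2-S5 stands between the isopropyl side and the benzene side, and the chain of atoms runs O4, S5, S2, C7, H7. The step as drawn is `CC(C)[S@:5](=[O:4])[S:2][CH2:7]c1ccccc1F>>CC(C)[S:5][OH:4].Fc1ccccc1[CH:7]=[S:2]`. The step drawn here, read from left to right, is a syn elimination of a thiosulfinate over five centres, giving a thiocarbonyl compound and a sulfenic acid.

Reading the two sides against each other, H7 leaves C7 and ends on O4. H7-O4 forms; H7-C7 and S2-S5 break. C7-S2 rises to a double bond in the thiocarbonyl compound `Fc1ccccc1[CH:7]=[S:2]`, and S5-O4 drops to a single bond in the sulfenic acid `CC(C)[S:5][OH:4]`. The reacting atoms H7, C7, S2, S5 and O4 form a ring of five atoms at the transition state.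

Two conventions come in here. What follows is electronic energy at B3LYP-D3(BJ)/def2-SVP in the gas phase, with each barrier counted from the minimum at the reactant end of the path, wherever nothing else is named. Bond orders are Wiberg bond orders in the IAO basis. Where does the transition state lie? The transition state is reached at 46% of the stretch of the path in which the bonds change. Look at H7-O4, H7-C7 and S2-S5 there: at 46% of the stretch of the path in which the bonds change, the electronic energy at B3LYP-D3(BJ)/def2-SVP in the gas phase is 14.9 kcal/mol above the minimum at the reactant end of the path, with H7-O4 at 1.23 Å (bond order 0.45), H7-C7 at 1.37 Å (0.43), S2-S5 at 2.55 Å (0.45). Is that position early or late when the bonds themselves are the measure? Early or late is judged here by the bond orders: on average the three forming and breaking bonds have come 51% of their way at the transition state (early under 40%, late over 60%), which makes it central; the place on the way, in per cent of the stretch, is a second measure.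

How high is the climb to this point? The calculation arrives at a barrier of 14.9 kcal/mol in electronic energy above the minimum at the reactant end of the path at B3LYP-D3(BJ)/def2-SVP in the gas phase. Beside it stands a barrier of 24.8 kcal/mol in electronic energy above the minimum at the reactant end of the path at ωB97M-V/def2-TZVP//B3LYP-D3(BJ)/def2-SVP in the gas phase.

The two bonds at H7 come next. Do H7-C7 and H7-O4 change together, or one after the other? Along the path H7-C7 and H7-O4 change together. At the transition state, H7-C7 and H7-O4 are about equally far along. Where does each of the three drawn bonds reach its midpoint along the stretch? H7-O4 is half changed at 45% of the stretch of the path in which the bonds change, H7-C7 is half changed at 44% of that stretch, and S2-S5 is half changed at 47% of that stretch. The path has a single stage.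

What remains is the stretch beyond the transition state. The bonds to look at are H7-O4, H7-C7 and S2-S5: at 77% of the stretch of the path in which the bonds change, the electronic energy at B3LYP-D3(BJ)/def2-SVP in the gas phase is 8.1 kcal/mol above the minimum at the reactant end of the path, with H7-O4 at 1.00 Å (bond order 0.76), H7-C7 at 1.84 Å (0.10), S2-S5 at 2.70 Å (0.23). The path goes on beyond the point at 77% of that stretch: the energy there is still 2.7 kcal/mol above the minimum at the product end of the path. The calculation gives a reaction energy of 5.4 kcal/mol in electronic energy between the minima at the two ends of the path at B3LYP-D3(BJ)/def2-SVP in the gas phase. A basis as small as def2-SVP describes oxidised sulfur poorly. With the geometries unchanged, a better level, ωB97M-V/def2-TZVP, gives this step a reaction energy of +15.4 kcal/mol.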